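`F/[CH:4]=[CH:1]/[CH:9]=[CH2:7].N#Cc1cccc([CH:3]=[O:5])c1`

The question is what exchanging the 3-cyanophenyl group on C3 for a dimethoxymethyl group does to this ring closure. As drawn, both members start from the same diene, `[CH2:7]=[CH:9]/[CH:1]=[CH:4]/F`, with fluorine on C4 and a methylene end at C7. The aldehyde partner is `N#Cc1cccc([CH:3]=[O:5])c1` in the 3-cyanophenyl member and `COC([CH:3]=[O:5])OC` in the dimethoxymethyl member. The varied group sits directly on C3, the aldehyde carbon, and O5 is the carbonyl oxygen next to it. The two reactions are `F/[CH:4]=[CH:1]/[CH:9]=[CH2:7].N#Cc1cccc([CH:3]=[O:5])c1>>N#Cc1cccc([C@H:3]2[CH2:7][CH:9]=[CH:1][C@@H:4](F)[O:5]2)c1` and `F/[CH:4]=[CH:1]/[CH:9]=[CH2:7].COC(OC)[CH:3]=[O:5]>>COC(OC)[C@H:3]1[CH2:7][CH:9]=[CH:1][C@@H:4](F)[O:5]1`. C7-C3 forms and C4-O5 forms in the same step, closing a ring of six atoms through C3, C7, C9, C1, C4 and O5. In the drawn product, C7-C9 and C1-C4 drop to single bonds, C9-C1 rises to a double bond, and C3-O5 drops to a single bond.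

The forecaster reasoned that the diene would donate into the carbonyl, and that anything making C3 more electrophilic would lower the barrier. It expected the two oxygens of the dimethoxymethyl group to pull electrons away from C3 and to leave the carbonyl unconjugated. The forecaster argued that the ring of the 3-cyanophenyl group would conjugate with the carbonyl, and that this stabilisation would be given up on the way to the transition state. The forecaster judged that this loss would outweigh the benefit of the cyano group. The forecaster concluded that the dimethoxymethyl member would have the lower barrier, and it guessed the size of the gap.

Here the level is ωB97M-V/def2-TZVP//B3LYP-D3(BJ)/def2-SVP in the gas phase, energies are told in electronic energy and a barrier is measured from the separated molecules, save where something else is named. The blind forecast that the dimethoxymethyl member would have the lower barrier holds: the barrier in electronic energy above the separated molecules at ωB97M-V/def2-TZVP//B3LYP-D3(BJ)/def2-SVP in the gas phase for the dimethoxymethyl member, 17.1 kcal/mol, is lower than that for the 3-cyanophenyl member, 20.6 kcal/mol. As for the size of the gap, the blind forecast of 2.0 kcal/mol for the gap by which the dimethoxymethyl member would lie below the other, both barriers taken in electronic energy above the separated molecules at ωB97M-V/def2-TZVP//B3LYP-D3(BJ)/def2-SVP in the gas phase, came out 1.5 kcal/mol too small, which counts as a hit. In the calculation, the barrier in electronic energy above the separated molecules at ωB97M-V/def2-TZVP//B3LYP-D3(BJ)/def2-SVP in the gas phase of the dimethoxymethyl member lies 3.5 kcal/mol below that of the 3-cyanophenyl member. For comparison, the barrier in electronic energy above the separated molecules at B3LYP-D3(BJ)/def2-SVP in the gas phase for the dimethoxymethyl member, 10.7 kcal/mol, is lower than that for the 3-cyanophenyl member, 15.7 kcal/mol.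

Both transition states are endo, with a reacting ring of six atoms. Bond orders are Wiberg bond orders in the IAO basis and charges are IAO charges, at B3LYP-D3(BJ)/def2-SVP. How far has C7-C3 come in each member, and what charges sit on C7 and C3? The two members are about the same in the share of its change in bond order that C7-C3 has made, the charge on C7 and the charge on C3, all at the transition state. The remaining new bond is C4-O5, closing on the oxygen. The share of its change in bond order that C4-O5 has made at the transition state of the dimethoxymethyl member, 24%, is smaller than that at the transition state of the 3-cyanophenyl member, 35%. Within the dimethoxymethyl member, C7-C3 is further along than C4-O5 at the transition state of the dimethoxymethyl member. At the product end of the step, the reaction energy in electronic energy between the separate, relaxed molecules of the two sides at ωB97M-V/def2-TZVP//B3LYP-D3(BJ)/def2-SVP in the gas phase for the 3-cyanophenyl member, -30.1 kcal/mol, is higher than that for the dimethoxymethyl member, -37.3 kcal/mol. Turning to O5 as an atom, the charge on O5 at the transition state of the 3-cyanophenyl member, -0.45 e, is more positive than that at the transition state of the dimethoxymethyl member, -0.50 e.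

Does the charge on O5 at the transition state go along with the barrier here?

In this pair the lower barrier in electronic energy above the separated molecules at ωB97M-V/def2-TZVP//B3LYP-D3(BJ)/def2-SVP in the gas phase goes with the more negative charge on O5 at the transition state.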